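Student: How high is the barrier for opening this fused oxaziridine, and what does the transition state look like?

Tutor: Let me start where a forecaster started who saw only the drawn structures. On seeing the small ring, the forecaster thought of a ring opening within a single molecule, in which the electrons of the carbon-oxygen bond would go with the oxygen. The forecaster reasoned that the carbon should take on positive character as that bond stretches. It reasoned that the neighbouring ring nitrogen and the methyl group would feed that positive character. The forecaster argued that the other ring would become conjugated throughout once the saturated carbon is gone, and that the exocyclic imine nitrogen would spread the charge further. The forecaster concluded that the step should release energy and that the barrier should lie below that of an unsubstituted ring of the same kind. The forecaster inferred that the transition state should come early, with the carbon-oxygen bond stretched only part of the way and the small ring still recognisable.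

Now look at the structures yourself. The reactant is `[H]/N=C1/N[C:3]2(C)[O:4][N:2]12` and the product is `[H]/N=C1/N[C:3](C)=[N+:2]1[O-:4]`. In the reactant C3, O4 and N2 make up a three-membered ring. This small ring shares the bond that joins C3 and N2 with a second ring, the one that holds the carbon bearing the exocyclic imine group. C3 carries the methyl group and the ring nitrogen that bears a hydrogen. On the way to the product C3-O4 breaks. C3-N2 rises to a double bond. In the drawn product N2 has a formal positive charge and O4 a formal negative one, and O4 stays attached to N2 alone.

What does the geometry do along the path? The optimised reactant has C3-O4 measuring 1.39 Å at the reactant end of the path, and the saddle point has C3-O4 measuring 2.11 Å at the transition state. Concerning this distance, the forecast of 1.92 Å for C3-O4 is 0.19 Å shorter than the calculated value. The saddle point carries a single imaginary frequency of 506i cm-1, and the path runs in one stage.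

How are the electrons shared out there? A word on definitions is needed: the bond orders are of Wiberg's kind, in the IAO basis and the charges are IAO charges, at B3LYP-D3(BJ)/def2-SVP. The analysis finds C3-O4 with a bond order of 0.27 at the transition state, C3-N2 with a bond order of 1.14 and O4-N2 with a bond order of 1.00. The oxygen holds -0.33 e on O4 at the reactant end of the path and -0.61 e on O4 at the transition state. The carbon holds 0.41 e on C3 at the reactant end of the path and 0.38 e on C3 at the transition state. Counted as progress, C3-O4 has made 113% of its change in bond order. On where the saddle point lies along the path, the blind forecast that the transition state would be early does not hold: this is a late transition state.

That leaves your question on the energy. The convention comes once: energies are given in electronic energy at ωB97M-V/def2-TZVP//B3LYP-D3(BJ)/def2-SVP in the gas phase, unless something else is named, and a barrier is counted from the minimum at the reactant end of the path. From reactant to product the calculation gives a reaction energy of 3.9 kcal/mol in electronic energy between the minima at the two ends of the path at ωB97M-V/def2-TZVP//B3LYP-D3(BJ)/def2-SVP in the gas phase. At this level the step is uphill, so the forecast that it would release energy does not hold. Two other functionals can be set beside the main one. One of them yields a 34.2 kcal/mol barrier in electronic energy above the minimum at the reactant end of the path at B3LYP-D3(BJ)/def2-SVP in the gas phase. Another yields a 38.4 kcal/mol barrier in electronic energy above the minimum at the reactant end of the path at M06-2X/def2-TZVP//B3LYP-D3(BJ)/def2-SVP in the gas phase. The climb to the saddle point comes out as a 36.8 kcal/mol barrier in electronic energy above the minimum at the reactant end of the path at ωB97M-V/def2-TZVP//B3LYP-D3(BJ)/def2-SVP in the gas phase. The blind forecast of 22.0 kcal/mol for the barrier in electronic energy above the minimum at the reactant end of the path at ωB97M-V/def2-TZVP//B3LYP-D3(BJ)/def2-SVP in the gas phase lies 14.8 kcal/mol under the calculated value.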